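`Clc1ccccc1[S@:6](=[O:3])[S:2][CH2:8]c1ccccc1`

I start with what sits on the reacting atoms. S6 carries O3 and a benzene ring with a chlorine on the neighbouring ring carbon. S2 joins S6 to C8. C8 carries a phenyl ring and H8. I write the step down: `Clc1ccccc1[S@:6](=[O:3])[S:2][CH2:8]c1ccccc1>>Clc1ccccc1[S:6][OH:3].c1ccc([CH:8]=[S:2])cc1`.

As drawn, from left to right, this step is a syn elimination of a thiosulfinate over five centres, giving a thiocarbonyl compound and a sulfenic acid.

Now I count the changes. H8-O3 forms. H8-C8 breaks. S2-S6 breaks. C8-S2 rises to a double bond. S6-O3 drops to a single bond. The reacting atoms form a ring of five atoms at the transition state: O3, S6, S2, C8 and H8. I commit to that list and move on.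

How high is the pass? The forecaster reasoned that the phenyl ring on C8 would help by making H8 more acidic. It thought the same ring would conjugate with the new carbon-sulfur double bond. The forecaster argued that the chlorinated aryl group on S6 would make S6 more willing to release S2. It reasoned that S2-S6 would be a weak bond and cheap to break. It expected the path of H8 onto O3 to be geometrically easy.

And the far end of the path? The forecaster thought a sulfenic acid and a thiocarbonyl compound would both be of limited stability. It reasoned that the new carbon-sulfur pi bond would be weak. It concluded that the step should cost electronic energy.

Now I fix the convention. Unless something else is named, barriers are counted from the reactant at its lowest located minimum and given in electronic energy, in the gas phase, at ωB97M-V/def2-TZVP//B3LYP-D3(BJ)/def2-SVP. The climb to the saddle point comes out as a 24.7 kcal/mol barrier above the reactant at its lowest located minimum, in electronic energy at ωB97M-V/def2-TZVP//B3LYP-D3(BJ)/def2-SVP in the gas phase. The blind forecast of 28.0 kcal/mol for the barrier in electronic energy above the reactant at its lowest located minimum at ωB97M-V/def2-TZVP//B3LYP-D3(BJ)/def2-SVP in the gas phase lies 3.3 kcal/mol over the calculated value.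

I keep the same saddle point and change the kind of energy, one term at a time. My next entry is a 21.2 kcal/mol barrier above the reactant at its lowest located minimum, in electronic energy with zero-point energy at ωB97M-V/def2-TZVP//B3LYP-D3(BJ)/def2-SVP in the gas phase. After that I write a 20.9 kcal/mol barrier above the reactant at its lowest located minimum, in enthalpy at ωB97M-V/def2-TZVP//B3LYP-D3(BJ)/def2-SVP in the gas phase.

What is the free energy of activation? It is the difference in free energy between the transition state and the reactant.

Here I have a 21.6 kcal/mol barrier above the reactant at its lowest located minimum, in free energy (harmonic, 1 atm) at ωB97M-V/def2-TZVP//B3LYP-D3(BJ)/def2-SVP in the gas phase. Treating the low modes differently gives a 21.6 kcal/mol barrier above the reactant at its lowest located minimum, in free energy (low modes after Grimme, 1 atm) at ωB97M-V/def2-TZVP//B3LYP-D3(BJ)/def2-SVP in the gas phase. I switch the standard state and note a 21.6 kcal/mol barrier above the reactant at its lowest located minimum, in free energy (harmonic, 1 M) at ωB97M-V/def2-TZVP//B3LYP-D3(BJ)/def2-SVP in the gas phase. Both choices at once give a 21.6 kcal/mol barrier above the reactant at its lowest located minimum, in free energy (low modes after Grimme, 1 M) at ωB97M-V/def2-TZVP//B3LYP-D3(BJ)/def2-SVP in the gas phase.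

Now I ask from where the count starts. A second zero gives a 24.7 kcal/mol barrier above the minimum at the reactant end of the path, in electronic energy at ωB97M-V/def2-TZVP//B3LYP-D3(BJ)/def2-SVP in the gas phase.

Where does the step lead? The path ends with a reaction energy of 5.5 kcal/mol between the minima at the two ends of the path, in electronic energy at ωB97M-V/def2-TZVP//B3LYP-D3(BJ)/def2-SVP in the gas phase. I also find a reaction energy of -4.2 kcal/mol between the minima at the two ends of the path, in electronic energy at B3LYP-D3(BJ)/def2-SVP in the gas phase. I finish with a reaction energy of 15.4 kcal/mol between the separate, relaxed molecules of the two sides, in electronic energy at ωB97M-V/def2-TZVP//B3LYP-D3(BJ)/def2-SVP in the gas phase. The blind forecast of 14.0 kcal/mol for the reaction energy in electronic energy between the separate, relaxed molecules of the two sides at ωB97M-V/def2-TZVP//B3LYP-D3(BJ)/def2-SVP in the gas phase lies 1.4 kcal/mol under the calculated value and counts as a hit.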